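`c1ccc(O[C:4](/[CH:7]=[CH:5]\[CH:3]=[CH2:8])=[CH2:6])cc1>>c1ccc(O[C:4]2=[CH:7][CH:5]=[CH:3][CH2:8][CH2:6]2)cc1`

`c1cc([C:4](/[CH:7]=[CH:5]\[CH:3]=[CH2:8])=[CH2:6])ccn1>>c1cc([C:4]2=[CH:7][CH:5]=[CH:3][CH2:8][CH2:6]2)ccn1`

Each of the two reactions drawn here, read from left to right, is a 6 pi electrocyclic ring closure.

One thing differs between the two structures: the group on C4. In the phenoxy member an oxygen links C4 to a phenyl ring; in the 4-pyridyl member C4 is bonded directly to a pyridine ring, through the ring carbon opposite its nitrogen. Everything else is common to both. Each molecule is an open chain of six carbons running C8, C3, C5, C7, C4, C6, with double bonds at C8-C3, C5-C7 and C4-C6 and a methylene group at each end. The C5-C7 double bond is drawn cis, with C3 and C4 on one side of it. The two chain ends join: C8-C6 forms and closes the ring. No bond breaks as drawn. C8-C3, C5-C7 and C4-C6 each drop to a single bond, and C3-C5 and C7-C4 each rise to a double bond. The changed group sits next to the new bond: its carrier C4 is bonded to C6, one of the two atoms that join. Each product is a six-membered carbon ring with two conjugated double bonds, a cyclohexadiene, with the phenoxy member's or the 4-pyridyl member's group still on C4.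

The kind of energy and the medium stay the same throughout: electronic energy, in the gas phase; no lower barrier is named where the two lie within 1.0 kcal/mol; the geometries come from B3LYP-D3(BJ)/def2-SVP for both levels; either member's barrier starts from the reactant at its lowest located minimum.

The barriers at M06-2X/def2-TZVP are 29.5 kcal/mol for the phenoxy member and 26.8 kcal/mol for the 4-pyridyl member: the two lie 2.7 kcal/mol apart, and the 4-pyridyl member has the lower barrier.

At ωB97M-V/def2-TZVP the calculation gives 29.3 kcal/mol for the phenoxy member and 27.0 kcal/mol for the 4-pyridyl member, a gap of 2.3 kcal/mol with the 4-pyridyl member as the lower.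

The barriers move by -0.2 kcal/mol for the phenoxy member and by +0.2 kcal/mol for the 4-pyridyl member between M06-2X/def2-TZVP and ωB97M-V/def2-TZVP; with its sign, as the 4-pyridyl member's barrier less the phenoxy member's, the gap reads -2.7 kcal/mol and then -2.3 kcal/mol: a move of 0.4 kcal/mol.

With 108 pairs of 88 reactions of this class counted, by size, the median move is 0.2 kcal/mol for a barrier and 0.3 kcal/mol for a gap, and eight gaps of ten move by 0.4 kcal/mol or less; of the 64 pairs whose gap is called at M06-2X/def2-TZVP, the order at ωB97M-V/def2-TZVP is the same in 50, the reverse in none and too close to call in 14; this pair is one of those counted.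

For a further pair of this class, the gap at M06-2X/def2-TZVP carries over to ωB97M-V/def2-TZVP as it is, within 0.4 kcal/mol in eight cases of ten; a single barrier moves no further here than a gap: 0.2 kcal/mol in the median against 0.3 kcal/mol; these numbers are on the change of level alone, not on how true either level is.

Worked on this pair: a move of 0.4 kcal/mol, within the allowance of 0.4 kcal/mol; and the order stands: the lower barrier is the 4-pyridyl member's at M06-2X/def2-TZVP and at ωB97M-V/def2-TZVP.

How often such an estimate holds was counted on some computed cases of the class; for further cases it may hold less often.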